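Two bonds have to be made in `COC(=O)C[N+:1](=[CH2:9])[O-:3].C[C:6](CO)=[CH2:2]>>COC(=O)C[N:1]1[CH2:9][C@@:6](C)(CO)[CH2:2][O:3]1`: C9-C6 and O3-C2. C9-N1 drops to a single bond, C6-C2 drops to a single bond, and the formal charges drawn on N1 and O3 are gone from the product. The step drawn here, read from left to right, is a 1,3-dipolar cycloaddition of a nitrone to an alkene. Partner A is `[CH2:9]=[N+:1]([O-:3])CC(=O)OC`, which bears N1, O3 and C9, and partner B is `[CH2:2]=[C:6](C)CO`, which bears C2 and C6.

On partner A, N1 also carries a methylene group that leads on to the ester group, and C9 is a bare methylene end. On partner B, C6 bears a methyl group and a hydroxymethyl group, and C2 is a bare methylene end. The new bond from C9 thus goes to the substituted alkene carbon, and the new bond from O3 goes to the unsubstituted one. The product holds a five-membered ring that runs N1, C9, C6, C2, O3, and within it C6 is a stereocentre bonded to four carbons.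

The drawing leaves several matters open. Which partner gives electrons to the other? What happens to the charges on the atoms being joined? How far have the two new bonds come at the saddle point, with one alkene end substituted and the other bare? How high is the barrier, and where does the step end?

Between the frontier orbitals, the calculation places a gap of 6.2 eV from the HOMO of partner B to the LUMO of partner A at B3LYP-D3(BJ)/def2-SVP, and for the opposite pairing a gap of 6.4 eV from the HOMO of partner A to the LUMO of partner B at B3LYP-D3(BJ)/def2-SVP.

The transition state is exo, with the methyl group on C6 as the reference group, and the reacting atoms form a ring of five atoms there. The saddle point has a single imaginary frequency of 417i cm-1. The optimised structure has C9-C6 at 2.15 Å and O3-C2 at 2.10 Å at the transition state, and the path ends with C9-C6 at 1.56 Å at the product end of the path and O3-C2 at 1.42 Å.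

By bond order is meant the Wiberg bond order in the IAO basis, by charge the IAO charge, at B3LYP-D3(BJ)/def2-SVP. The bond order of C9-C6 at the transition state, 0.40, and that of O3-C2, 0.37, are about the same. In terms of progress, C9-C6 stands at 42% of its change in bond order at the transition state, and O3-C2 stands at 38% of its change in bond order. Among the bonds already present in the partners, the same structure has a bond order of 1.35 for C9-N1, a bond order of 1.48 for C6-C2 and a bond order of 1.21 for N1-O3.

For the pair of atoms joined through oxygen, the path opens with a charge of -0.52 e on O3 at the reactant end of the path and a charge of -0.32 e on C2. The saddle point carries a charge of -0.43 e on O3 at the transition state and a charge of -0.23 e on C2.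

Where, then, does this structure lie between the two ends? The two forming bonds have made 40% of their change in bond order on average, and the transition state is central. Along the path the bonds change in one stage, with a synchronicity of 0.95 at the transition state.

That leaves the energies. Here the level is ωB97M-V/def2-TZVP//B3LYP-D3(BJ)/def2-SVP in the gas phase, energies are told in electronic energy and a barrier is measured from the complex of the two partners, save where something else is named. The calculation gives a barrier of 20.1 kcal/mol in electronic energy above the complex of the two partners at ωB97M-V/def2-TZVP//B3LYP-D3(BJ)/def2-SVP in the gas phase. The step closes with a reaction energy that comes to -28.6 kcal/mol in electronic energy between the minima at the two ends of the path at ωB97M-V/def2-TZVP//B3LYP-D3(BJ)/def2-SVP in the gas phase.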